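Let us begin with what the board shows. We have two six-membered rings, `C[C:4]1=[CH:3][C@H:2](c2ccccc2)[N:6]=[N:9][CH2:8]1` and `O=C[C:4]1=[CH:3][C@H:2](c2ccccc2)[N:6]=[N:9][CH2:8]1`, and they differ in one group. Each ring carries a phenyl group on C2 and holds the azo unit of N6 and N9 between C2 and C8. C3 and C4 carry the ring double bond, and C8 is a methylene carbon. The group that varies sits on C4: methyl in one member, formyl in the other. C4 is an end of the ring double bond and stands next to C8, the carbon of C8-N9.

The drawn reaction is plain enough. C2-N6 and C8-N9 break. C3-C4 drops to a single bond, while C2-C3 and C4-C8 each rise to a double bond and N6-N9 rises to a triple bond. The two nitrogens depart as dinitrogen, and the carbons depart as a diene.

What should the group on C4 do? From the structures one would expect the methyl group to do little at the transition state. The formyl group was thought to be a strong pi acceptor. The forecaster reasoned that its overlap would grow on the way from one double bond in the reactant to a whole diene in the transition state and product. The forecaster reasoned, mistakenly, that a loosening C8-N9 would leave partial negative or radical character on C4, and that the formyl group would delocalize it; such character would fall on C8 and C3, the ends of the allyl unit, and not on the middle carbon or its formyl group. The forecaster concluded that the formyl member would have the lower barrier, by a clear margin.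

We need a convention here: barriers are counted from the reactant at its lowest located minimum; unless something else is named they are given in electronic energy, in the gas phase, at ωB97M-V/def2-TZVP//B3LYP-D3(BJ)/def2-SVP. On the order of the two members, the blind forecast that the formyl member would have the lower barrier holds: the barrier in electronic energy above the reactant at its lowest located minimum at ωB97M-V/def2-TZVP//B3LYP-D3(BJ)/def2-SVP in the gas phase for the methyl member, 14.8 kcal/mol, is higher than that for the formyl member, 12.2 kcal/mol. The blind forecast of 2.5 kcal/mol for the gap by which the formyl member would lie below the other, both barriers taken in electronic energy above the reactant at its lowest located minimum at ωB97M-V/def2-TZVP//B3LYP-D3(BJ)/def2-SVP in the gas phase, came out 0.1 kcal/mol too small, which counts as a hit. Read from one member to the other, the barrier in electronic energy above the reactant at its lowest located minimum at ωB97M-V/def2-TZVP//B3LYP-D3(BJ)/def2-SVP in the gas phase of the methyl member lies 2.6 kcal/mol above that of the formyl member.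

Now we draw each transition state on the board, and we need one more convention: bond orders are Wiberg bond orders in the IAO basis, at B3LYP-D3(BJ)/def2-SVP. Where do the two saddle points stand on the path? The transition state is early in both members.

The group on C4 stands next to C8. Our eye goes to C8-N9. The share of its change in bond order that C8-N9 has made at the transition state of the methyl member, 33%, is larger than that at the transition state of the formyl member, 22%. The bond on the other side of the azo unit is C2-N6, and the share of its change in bond order that C2-N6 has made at the transition state of the formyl member, 46%, and that at the transition state of the methyl member, 46%, are about the same. For the two breaking bonds as a pair, the two breaking bonds have made 34% of their change in bond order on average at the transition state of the formyl member, and the two breaking bonds have made 39% of their change in bond order on average at the transition state of the methyl member. As for how evenly the bonds change, the synchronicity at the transition state of the formyl member, 0.66, is smaller than that at the transition state of the methyl member, 0.82. Where does the step end? The reaction energy in electronic energy between the separate, relaxed molecules of the two sides at ωB97M-V/def2-TZVP//B3LYP-D3(BJ)/def2-SVP in the gas phase for the methyl member, -34.5 kcal/mol, is higher than that for the formyl member, -35.9 kcal/mol.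

Does the progress of C8-N9 go along with the barrier in this pair?

In this pair the lower barrier in electronic energy above the reactant at its lowest located minimum at ωB97M-V/def2-TZVP//B3LYP-D3(BJ)/def2-SVP in the gas phase goes with the smaller share of its change in bond order that C8-N9 has made at the transition state.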